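The reacting atoms of this step carry their groups in plain view: `C1CO[B:7]([CH2:1][CH:4]=[CH2:6])O1.FC(F)[CH:9]=[O:2]>>FC(F)[C@H:9]([CH2:6][CH:4]=[CH2:1])[O:2][B:7]1OCCO1`. As drawn, from left to right, this step is an allylboration of an aldehyde. On the left stand two molecules. One is `[CH2:6]=[CH:4][CH2:1][B:7]1OCCO1`: B7 sits in a five-membered ring with two oxygen atoms and a two-carbon bridge, and it also bears an allyl group through the methylene carbon C1. C1 is joined to C4, and C4 is double-bonded to the terminal methylene carbon C6. The other is `[O:2]=[CH:9]C(F)F`, difluoroacetaldehyde: C9 is double-bonded to O2 and bears one hydrogen and a difluoromethyl group. On the right stands a single molecule, `[CH2:1]=[CH:4][CH2:6][C@H:9]([O:2][B:7]1OCCO1)C(F)F`. In it C9 bears O2, one hydrogen, the difluoromethyl group and C6, and is drawn with one defined configuration. O2 links C9 to B7, which is bonded to three oxygen atoms on this side. Two bonds are new in the product, C6-C9 and B7-O2, and C1-B7 is gone. O2-C9 drops to a single bond. C6-C4 drops to a single bond, and C4-C1 rises to a double bond, with C1 as the terminal methylene carbon. The two levels differ in how the energy is computed, not in the structures: the geometries are those of B3LYP-D3(BJ)/def2-SVP; each reaction energy is taken between the separate, relaxed molecules of the two sides; all energies are electronic energies in the gas phase. From M06-2X/def2-TZVP to ωB97M-V/def2-TZVP this step's reaction energy goes from -52.3 kcal/mol to -48.9 kcal/mol: the reaction energy shifts by +3.4 kcal/mol. Among the 98 steps counted for this class, the shift has its median at +2.6 kcal/mol; +2.1 kcal/mol to +3.1 kcal/mol holds eight of ten; this step is among those counted and lies over that span. Given a further step of the class, add 2.6 kcal/mol to the value at M06-2X/def2-TZVP, and the result estimates that step's reaction energy at ωB97M-V/def2-TZVP, allowing 0.5 kcal/mol, that span's farthest reach from its median; such a margin covers the move from one level to the other and says nothing of the error left at the second. Applied to this step, the rule turns -52.3 kcal/mol into -49.7 kcal/mol (plus 2.6 kcal/mol); the value computed at ωB97M-V/def2-TZVP is -48.9 kcal/mol, a gap of 0.8 kcal/mol, outside the margin.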